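`CC[C:2](C)=[N+:1]=[N-:8].C[C:9]#[CH:5]`

One position varies here: the group on C9, the substituted carbon of the triple bond. Nine groups are tried there: methyl, methylthio, ethyl, 2-thienyl, methoxy, hydroxymethyl, cyclopropyl, ethoxy and methoxymethyl. How high is the barrier for each of them, and which other quantity changes along with it?

What do all nine members share? The partner on the other side stays the same in every case, `CCC(C)=[N+]=[N-]`, and the methyl member stands for the whole reaction: `CC[C:2](C)=[N+:1]=[N-:8].C[C:9]#[CH:5]>>CC[C@@:2]1(C)[N:1]=[N:8][CH:5]=[C:9]1C`. Two new bonds close the ring, C2-C9 and N8-C5. C2-N1 drops to a single bond, and the triple bond C9-C5 drops to a double bond. At the transition state the reacting atoms C2, N1, N8, C5 and C9 form a ring of five atoms.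

Where does the difference sit? The varied group stands directly on C9, a ring atom of the product, and C9 is the carbon that takes up C2. The other alkyne carbon, C5, bears hydrogen in every member and takes up N8. Sorted by the atom that joins the group to C9, the members fall into four kinds. Oxygen does so in methoxy and ethoxy, as in `[CH:5]#[C:9]OC`, and sulfur in methylthio, `[CH:5]#[C:9]SC`. In 2-thienyl, `[CH:5]#[C:9]c1cccs1`, the atom on C9 is a ring carbon next to the ring sulfur. In methyl, ethyl, cyclopropyl, hydroxymethyl and methoxymethyl it is a carbon with single bonds alone, and in the last two an oxygen stands one carbon away from C9.

How high are the barriers? Unless something else is named, an energy here is an electronic energy at ωB97M-V/def2-TZVP on geometries from B3LYP-D3(BJ)/def2-SVP in the gas phase, and a barrier is counted from the separated molecules. Setting methyl beside the sulfur-bound group, the barrier in electronic energy above the separated molecules at ωB97M-V/def2-TZVP//B3LYP-D3(BJ)/def2-SVP in the gas phase for the methylthio member, 9.2 kcal/mol, is lower than that for the methyl member, 15.0 kcal/mol. Ethyl meets the ring of sulfur and carbon in the next pair: the barrier in electronic energy above the separated molecules at ωB97M-V/def2-TZVP//B3LYP-D3(BJ)/def2-SVP in the gas phase for the ethyl member, 14.2 kcal/mol, is higher than that for the 2-thienyl member, 10.7 kcal/mol. Two carbon-bound groups come next, and the barrier in electronic energy above the separated molecules at ωB97M-V/def2-TZVP//B3LYP-D3(BJ)/def2-SVP in the gas phase for the cyclopropyl member, 13.7 kcal/mol, is higher than that for the hydroxymethyl member, 10.8 kcal/mol. For a group bound through oxygen beside one with its oxygen a carbon away, the barrier in electronic energy above the separated molecules at ωB97M-V/def2-TZVP//B3LYP-D3(BJ)/def2-SVP in the gas phase for the ethoxy member, 10.2 kcal/mol, and that for the methoxymethyl member, 11.1 kcal/mol, are about the same. The methoxy group remains, with a barrier for the methoxy member of 9.9 kcal/mol in electronic energy above the separated molecules at ωB97M-V/def2-TZVP//B3LYP-D3(BJ)/def2-SVP in the gas phase. Over all the members the calculation spans a range of 5.8 kcal/mol between the lowest and the highest value of the barrier in electronic energy above the separated molecules at ωB97M-V/def2-TZVP//B3LYP-D3(BJ)/def2-SVP in the gas phase in the series.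

What do the new bonds look like at the saddle point? Take the distance N8-C5 for all members. In rising order of the length of N8-C5 at the transition state: the 2-thienyl member, 2.18 Å; the methoxymethyl member, 2.27 Å, and the methyl member, 2.27 Å, and the methylthio member, 2.27 Å, and the cyclopropyl member, 2.28 Å, and the ethyl member, 2.28 Å, and the hydroxymethyl member, 2.28 Å, about the same; the ethoxy member, 2.44 Å, and the methoxy member, 2.45 Å, about the same. For the other new bond, two of these members have C2-C9 measuring 2.23 Å at the transition state of the methoxy member and C2-C9 measuring 2.37 Å at the transition state of the 2-thienyl member.

How far have the bonds come, and how evenly? By bond order is meant the Wiberg bond order in the IAO basis, by charge the IAO charge, at B3LYP-D3(BJ)/def2-SVP. The transition state is early in all nine members. For the methoxy group, on average the two forming bonds stand at 23% of their change in bond order at the transition state of the methoxy member. Now the evenness of the two bonds. In rising order of the synchronicity at the transition state: the methoxy member, 0.81, and the ethoxy member, 0.82, about the same; the cyclopropyl member, 0.92, and the ethyl member, 0.92, and the methyl member, 0.93, and the hydroxymethyl member, 0.94, and the methoxymethyl member, 0.95, and the methylthio member, 0.95, and the 2-thienyl member, 0.96, about the same. One member's own case: N8-C5 and C2-C9 are about equally far along at the transition state of the 2-thienyl member.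

Now the reaction energies. With methyl and ethyl on C9, the optimised structures lead to a reaction energy for the methyl member of -59.8 kcal/mol in electronic energy between the separate, relaxed molecules of the two sides at ωB97M-V/def2-TZVP//B3LYP-D3(BJ)/def2-SVP in the gas phase and a reaction energy for the ethyl member of -60.6 kcal/mol in electronic energy between the separate, relaxed molecules of the two sides at ωB97M-V/def2-TZVP//B3LYP-D3(BJ)/def2-SVP in the gas phase. The three-membered ring comes with a reaction energy for the cyclopropyl member of -60.6 kcal/mol in electronic energy between the separate, relaxed molecules of the two sides at ωB97M-V/def2-TZVP//B3LYP-D3(BJ)/def2-SVP in the gas phase. The groups with an oxygen one carbon away from C9 give a reaction energy for the hydroxymethyl member of -61.3 kcal/mol in electronic energy between the separate, relaxed molecules of the two sides at ωB97M-V/def2-TZVP//B3LYP-D3(BJ)/def2-SVP in the gas phase and a reaction energy for the methoxymethyl member of -61.5 kcal/mol in electronic energy between the separate, relaxed molecules of the two sides at ωB97M-V/def2-TZVP//B3LYP-D3(BJ)/def2-SVP in the gas phase. Through the ring carbon there is a reaction energy for the 2-thienyl member of -61.4 kcal/mol in electronic energy between the separate, relaxed molecules of the two sides at ωB97M-V/def2-TZVP//B3LYP-D3(BJ)/def2-SVP in the gas phase. The sulfur-bound group gives a reaction energy for the methylthio member of -64.3 kcal/mol in electronic energy between the separate, relaxed molecules of the two sides at ωB97M-V/def2-TZVP//B3LYP-D3(BJ)/def2-SVP in the gas phase. The oxygen-bound groups give a reaction energy for the methoxy member of -71.0 kcal/mol in electronic energy between the separate, relaxed molecules of the two sides at ωB97M-V/def2-TZVP//B3LYP-D3(BJ)/def2-SVP in the gas phase and a reaction energy for the ethoxy member of -71.0 kcal/mol in electronic energy between the separate, relaxed molecules of the two sides at ωB97M-V/def2-TZVP//B3LYP-D3(BJ)/def2-SVP in the gas phase.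

Does the reaction energy go along with the barrier here?

Among the nine members, in every pair that differs in both, the lower barrier in electronic energy above the separated molecules at ωB97M-V/def2-TZVP//B3LYP-D3(BJ)/def2-SVP in the gas phase goes with the lower reaction energy between the separate, relaxed molecules of the two sides; in seven further pairs the barrier differs though the reaction energy does not.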